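Notes to self, starting with the groups at the reacting atoms. The reactant `O=[N+]([O-])c1ccc([C:10]2=[C:3](F)[C:4](=[O:1])[C:5](=[O:9])[O:6]2)cc1` has a para-nitrophenyl group on C10 and a fluorine on C3, and these two carbons share the carbon-carbon double bond of the ring. C3 is also bonded to the ketone carbon C4, which bears O1. C4 is bonded to the carbonyl carbon C5, which bears O9. The ring oxygen O6 links C5 to C10. The reactant's ring has five members: four carbons and one oxygen. The products are `[O+:9]#[C-:5]` and `O=[N+]([O-])c1ccc([C:10](=[O:6])[C:3](F)=[C:4]=[O:1])cc1`. As drawn, from left to right, this step is a loss of carbon monoxide from a furan-2,3-dione to an alpha-oxoketene.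

Two bonds break, O6-C5 and C4-C5, and these are the two ring bonds of C5. C5 leaves with O9 as carbon monoxide, drawn with a formal plus charge on O9 and a formal minus charge on C5. The C5-O9 bond is drawn double in the reactant and triple in carbon monoxide. O6-C10 rises to a double bond, and C10 becomes a ketone carbon bearing the para-nitrophenyl group. C3-C10 drops to a single bond. C3-C4 rises to a double bond. In the open-chain product, C4 has two double bonds, one to C3 and one to O1, and C3 bears the fluorine and is bonded to C10.

No structure was relaxed in a solvent model: each such model acts on the gas-phase geometries as they are; every barrier here is an electronic energy at B3LYP-D3(BJ)/def2-SVP; barriers are heights above the reactant at its lowest located minimum. This step's barrier stands at 34.9 kcal/mol in the gas phase and at 38.1 kcal/mol in a conductor-like polarizable continuum model of acetonitrile, a shift of +3.2 kcal/mol with the change of medium. Among the steps counted for the class, 368 in all, the shifts centre on a median of +3.1 kcal/mol, with eight of ten inside +1.8 kcal/mol to +3.7 kcal/mol; this step, itself counted, lies within that span. If a further step of this class is in question, the class's rule gives that step's barrier in the conductor-like model of acetonitrile as the one in the gas phase plus 3.1 kcal/mol; the margin that goes with the estimate is 1.3 kcal/mol, the farthest that the span runs from its median; the margin is on the shift alone, not on how true the continuum model is. Taking this step as the case, 34.9 kcal/mol plus 3.1 kcal/mol is 38.0 kcal/mol, beside 38.1 kcal/mol computed in the conductor-like model of acetonitrile, and that leaves 0.1 kcal/mol, inside the margin; without the 3.1 kcal/mol of the rule the gap is 3.2 kcal/mol.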